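In `Fc1ccc([C:7]#[N+:8][CH2-:2])cc1` a fluorophenyl ring sits on C7, C7 is tied to N8, and N8 carries the methylene end C2 with its formal negative charge. In `C[C:4]#[C:6]c1ccco1` a methyl group sits on C4 and a furyl ring sits on C6, with a triple bond between those two carbons. The whole change as drawn is `Fc1ccc([C:7]#[N+:8][CH2-:2])cc1.C[C:4]#[C:6]c1ccco1>>C[C:4]1=[C:6](c2ccco2)[CH2:2][N:8]=[C:7]1c1ccc(F)cc1`. As drawn, from left to right, this step is a 1,3-dipolar cycloaddition of a nitrile ylide to an alkyne. Two new bonds form, C7-C4 and C2-C6. The product holds a five-membered ring. The methyl and furyl groups stay on their carbons, now joined by a ring double bond, and the C7-N8 triple bond drops to a double bond.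

The forecaster reasoned that C2 should be strongly nucleophilic and that the fluorophenyl group would tame it only slightly. The forecaster judged that the methyl and furyl groups would add resistance and that the alkyne would lack activation. It expected the barrier to sit somewhat above that for a bare alkyne. The forecaster reasoned that swapping a triple bond and a high-energy dipole for two new sigma bonds should release energy. It expected the release to be slightly reduced because the aryl conjugation of the dipole would be partly lost.

Now the height of the climb. The level is ωB97M-V/def2-TZVP//B3LYP-D3(BJ)/def2-SVP in the gas phase and the energies are given in electronic energy, unless something else is named; a barrier is counted from the separated molecules. The calculation gives a barrier of 8.5 kcal/mol in electronic energy above the separated molecules at ωB97M-V/def2-TZVP//B3LYP-D3(BJ)/def2-SVP in the gas phase. The blind forecast of 10.0 kcal/mol for the barrier in electronic energy above the separated molecules at ωB97M-V/def2-TZVP//B3LYP-D3(BJ)/def2-SVP in the gas phase was 1.5 kcal/mol too high, which counts as a hit.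

Zero-point energy is the vibrational energy that a molecule keeps even at absolute zero. With that term the saddle point shows a barrier of 9.5 kcal/mol in electronic energy with zero-point energy above the separated molecules at ωB97M-V/def2-TZVP//B3LYP-D3(BJ)/def2-SVP in the gas phase. Enthalpy is next, with a barrier of 9.2 kcal/mol in enthalpy above the separated molecules at ωB97M-V/def2-TZVP//B3LYP-D3(BJ)/def2-SVP in the gas phase. Then comes a barrier of 21.5 kcal/mol in free energy (harmonic, 1 atm) above the separated molecules at ωB97M-V/def2-TZVP//B3LYP-D3(BJ)/def2-SVP in the gas phase. The treatment of low modes after Grimme brings a barrier of 23.2 kcal/mol in free energy (low modes after Grimme, 1 atm) above the separated molecules at ωB97M-V/def2-TZVP//B3LYP-D3(BJ)/def2-SVP in the gas phase. A different standard state gives a barrier of 19.6 kcal/mol in free energy (harmonic, 1 M) above the separated molecules at ωB97M-V/def2-TZVP//B3LYP-D3(BJ)/def2-SVP in the gas phase, and the low-mode treatment on top of it gives a barrier of 21.3 kcal/mol in free energy (low modes after Grimme, 1 M) above the separated molecules at ωB97M-V/def2-TZVP//B3LYP-D3(BJ)/def2-SVP in the gas phase.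

Everything so far counts from the separated molecules. A second starting point is the complex that the two partners form. That zero gives a barrier of 14.7 kcal/mol in electronic energy above the complex of the two partners at ωB97M-V/def2-TZVP//B3LYP-D3(BJ)/def2-SVP in the gas phase. Its free-energy counterpart is a barrier of 16.4 kcal/mol in free energy (harmonic, 1 atm) above the complex of the two partners at ωB97M-V/def2-TZVP//B3LYP-D3(BJ)/def2-SVP in the gas phase. Counted from the complex of the two partners the barrier in electronic energy at B3LYP-D3(BJ)/def2-SVP in the gas phase is 8.3 kcal/mol higher than counted from the separated molecules. One caution: in a basis of this size each partner borrows the other's basis functions once the two are close, which lowers the complex and the transition state by a few kcal/mol against the separated molecules (basis-set superposition).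

Now for where the step leads. The path closes with a -89.5 kcal/mol reaction energy in electronic energy between the minima at the two ends of the path at ωB97M-V/def2-TZVP//B3LYP-D3(BJ)/def2-SVP in the gas phase. The same path also carries a -83.7 kcal/mol reaction energy in electronic energy between the minima at the two ends of the path at B3LYP-D3(BJ)/def2-SVP in the gas phase. The step delivers a -95.4 kcal/mol reaction energy in electronic energy between the separate, relaxed molecules of the two sides at ωB97M-V/def2-TZVP//B3LYP-D3(BJ)/def2-SVP in the gas phase. The blind forecast of -70.0 kcal/mol for the reaction energy in electronic energy between the separate, relaxed molecules of the two sides at ωB97M-V/def2-TZVP//B3LYP-D3(BJ)/def2-SVP in the gas phase was 25.4 kcal/mol too high.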